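`O=c1o[cH:5][cH:9][cH:3][cH:6]1.C1CC1[CH:8]=[CH2:7]>>O=C1O[C@@H:5]2[CH:9]=[CH:3][C@H:6]1[C@@H:8](C1CC1)[CH2:7]2`

`O=c1o[cH:5][cH:9][cH:3][cH:6]1.CC(=O)O[CH:8]=[CH2:7]>>CC(=O)O[C@H:8]1[C@@H:6]2C(=O)O[C@@H:5]([CH:9]=[CH:3]2)[CH2:7]1`

The pair shown is made of two reactions of a single class: each time, from left to right as drawn, a Diels-Alder reaction of a 2-pyrone with an alkene.

The single change between the two reactions: C8 carries a cyclopropyl group in the cyclopropyl member and an acetoxy group in the acetoxy member, bound through a ring carbon in the one and through an oxygen in the other. On the left-hand side of each reaction stand two molecules. One is the pyrone, whose ring holds C5, C9, C3, C6, the carbonyl carbon and the ring oxygen, with the carbonyl carbon between the ring oxygen and C6. The other is the alkene with its double bond C8-C7, where C7 is the methylene end. The right-hand side of each is one bridged bicyclic lactone. Two bonds form, C6-C8 and C5-C7, and no bond breaks. C8-C7 drops to a single bond. In the old ring, C3-C9 rises to a double bond, and C6-C3 and C9-C5 drop to single bonds. The new bonds close a six-membered carbocycle through C5, C9, C3, C6, C8 and C7, and the ring oxygen and carbonyl carbon form a bridge between C5 and C6. The changed group sits directly on an atom whose bonds change, C8, on both sides: on an alkene carbon on the left, and on a ring carbon bonded to C6 and C7 on the right.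

The four reaction energies are electronic energies, computed at B3LYP-D3(BJ)/def2-SVP; which member has the lower, that is the more negative, reaction energy is said only for differences above 1.0 kcal/mol; one definition serves both members: right-hand side less left-hand side, taken between the separate, relaxed molecules of the two sides; structures are not part of the comparison: reactants and products are the gas-phase ones in both media.

For the reaction energy in the gas phase the calculation returns -25.6 kcal/mol for the cyclopropyl member and -26.1 kcal/mol for the acetoxy member: a difference of 0.5 kcal/mol, too close to call.

In a conductor-like polarizable continuum model of acetonitrile the cyclopropyl member shows a reaction energy of -24.7 kcal/mol, the acetoxy member one of -25.8 kcal/mol; the two differ by 1.1 kcal/mol, with the acetoxy member the lower.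

On paper, the acetoxy member's reaction forwards and the cyclopropyl member's backwards add up to an exchange, whose energy is the acetoxy member's reaction energy less the cyclopropyl member's.

The cyclopropyl member's reaction energy shifts by +0.9 kcal/mol between the gas phase and the conductor-like model of acetonitrile; the acetoxy member's shifts by +0.3 kcal/mol; the difference reads -0.5 kcal/mol in the gas phase and -1.1 kcal/mol in the conductor-like model of acetonitrile and so changes by 0.6 kcal/mol.

In this class, where 178 pairs of 125 reactions are counted, a pair's difference changes by a median of 0.4 kcal/mol, against 1.0 kcal/mol for a reaction energy alone, both as sizes; in eight pairs out of ten the change is 0.8 kcal/mol or less; a lower member is named in the gas phase in 124 pairs; in the conductor-like model of acetonitrile that member stays lower in 115, gives way in none, and the call is too close in 9; the pairs counted for the class include this pair.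

On a further pair from this class, carry the difference in the gas phase over unchanged; eight times out of ten the difference in the conductor-like model of acetonitrile lies within 0.8 kcal/mol of that; the lower member stays the lower in 115 of 124 pairs that can be ranked; a difference changes by 0.4 kcal/mol in the median, a reaction energy on its own shifts by 1.0 kcal/mol: at least twice as much; the counts compare one setting with the other and give no verdict on the continuum model.

In this pair the difference changes by 0.6 kcal/mol, within the rule's 0.8 kcal/mol; no ranking can be given in the gas phase; in the conductor-like model of acetonitrile the acetoxy member is the lower.

How often such an estimate holds was counted on some computed cases of the class; for further cases it may hold less often.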